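The forecaster could see the drawn structures, the bonds that change, the level and the medium, and it saw no number of the calculation. The step as drawn is `C[S@:1]([CH2:7][C:8](Cl)=[CH2:5])=[N:9]C(=O)c1ccccc1Cl>>C[S:1][N:9](C(=O)c1ccccc1Cl)[CH2:5][C:8](Cl)=[CH2:7]`. The step drawn here, read from left to right, is a [2,3] rearrangement of an allyl sulfilimine to an N-allyl sulfenamide. On the left, S1 carries a methyl group, the methylene carbon C7 and a double bond to N9. N9 bears an ortho-chlorobenzoyl group through its carbonyl carbon. C7 is joined to C8, which holds a chlorine and a double bond to the terminal carbon C5. On the right, S1 keeps its methyl group and N9, now through a single bond. C5 has become the methylene carbon on N9, and C7 is the terminal carbon of the alkene. C5-N9 forms and C7-S1 breaks in the same step. C5-C8 drops to a single bond and C8-C7 rises to a double bond. The chlorine stays on C8 and the aryl ring stays on the carbonyl group throughout.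

From these structures one would expect a cyclic transition state through S1, C7, C8, C5 and N9. The forecaster reasoned that the lone pair on N9 would attack C5 as C7-S1 loosens. The forecaster thought that the benzoyl group would spread the charge on N9. It reasoned that this should reduce the nucleophilicity of N9 somewhat, and that it should also stabilise negative charge developing on nitrogen, but that last premise is mistaken: N9 starts as the negative end of the sulfilimine and gives up negative charge as it bonds to C5. The forecaster judged that an acyl group of this sort should let the rearrangement run readily. The chlorine on C8 was thought to have only a small effect on the barrier, since it would stand on neither a forming nor a breaking bond. The forecaster reasoned that a weak polarized sulfur-nitrogen double bond would give way to a carbon-nitrogen single bond and a sulfur-nitrogen single bond, and that the step should release energy. It inferred that a step of this kind should have its transition state on the reactant side. The forecaster pictured C7-S1 stretched only moderately past a normal single bond, and it pictured C5-N9 still long, with the alkene only partly shifted. The forecaster concluded that the transition state should be early, and it guessed one value for the barrier and one for each of these two lengths.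

Geometry comes first. For the breaking bond, the optimised reactant has C7-S1 measuring 1.88 Å at the reactant end of the path. Next comes C7-S1 measuring 2.34 Å at the transition state. The forecast of 2.30 Å for C7-S1 proved 0.04 Å too short, which counts as a hit. The forming bond enters the same structure with C5-N9 measuring 2.29 Å. The forecast of 2.10 Å for C5-N9 proved 0.19 Å too short. The optimised product has C5-N9 measuring 1.46 Å at the product end of the path.

For the electronic side of the change, the bond orders are of Wiberg's kind, in the IAO basis and the charges are IAO charges, at B3LYP-D3(BJ)/def2-SVP. The two bonds that form and break appear in the computed structure with a C5-N9 bond order of 0.26 at the transition state and a C7-S1 bond order of 0.46. The allyl frame carries a C8-C7 bond order of 1.36 and a C5-C8 bond order of 1.54. Expressed as progress, C5-N9 stands at 26% of its change in bond order, and C7-S1 stands at 46% of its change in bond order. The two forming and breaking bonds have made 36% of their change in bond order on average. The blind forecast that the transition state would be early holds: the transition state is early. As to the sequence, along the path C5-N9 lags behind C7-S1. The path runs in one stage.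

Charges at the carbon ends of the allyl unit come next. The path starts with C5 with a charge of -0.28 e at the reactant end of the path and reaches C5 with a charge of -0.22 e at the transition state. At the other end it starts with C7 with a charge of -0.36 e at the reactant end of the path and reaches C7 with a charge of -0.28 e at the transition state.

The energies remain. Energies are given in electronic energy at ωB97M-V/def2-TZVP//B3LYP-D3(BJ)/def2-SVP in the gas phase and a barrier is counted from the minimum at the reactant end of the path, unless something else is named. For the step as a whole, the calculation gives a reaction energy that comes to -24.5 kcal/mol between the minima at the two ends of the path, in electronic energy at ωB97M-V/def2-TZVP//B3LYP-D3(BJ)/def2-SVP in the gas phase. The step was also placed in continuum media. The barrier, counted from the reactant at its lowest located minimum, rises by 2.7 kcal/mol on the way from the gas phase into a conductor-like polarizable continuum model of acetonitrile, at B3LYP-D3(BJ)/def2-SVP, in electronic energy. The barrier, counted from the reactant at its lowest located minimum, rises by 1.5 kcal/mol on the way from the gas phase into a conductor-like polarizable continuum model of toluene, at B3LYP-D3(BJ)/def2-SVP, in electronic energy. For the height itself, one set of structures, the saddle point and the minima on both sides as optimised at B3LYP-D3(BJ)/def2-SVP, gives a barrier in electronic energy above the minimum at the reactant end of the path in the gas phase of 9.9 kcal/mol at B3LYP-D3(BJ)/def2-SVP, 13.3 kcal/mol at B3LYP-D3(BJ)/def2-TZVP, 15.0 kcal/mol at M06-2X/6-31G(d), 12.2 kcal/mol at PBE0-D3(BJ)/def2-SVP and 19.0 kcal/mol at ωB97M-V/def2-TZVP. The blind forecast of 19.0 kcal/mol for the barrier in electronic energy above the minimum at the reactant end of the path at ωB97M-V/def2-TZVP//B3LYP-D3(BJ)/def2-SVP in the gas phase proved exactly right, which counts as a hit.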